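`Fc1cc(F)cc(C2([S@@H+:2][SiH2-:7])CC2)c1>>Fc1cc(F)cc(C2([S:2][SiH3:7])CC2)c1` and `CC(C)(C)C1([S@@H+:2][SiH2-:7])CC1>>CC(C)(C)C1([S:2][SiH3:7])CC1`.

Taken from left to right as drawn, each of the two reactions is a shift of a hydrogen from sulfur to silicon in the Lewis adduct of a silylene with a single thiol molecule, the second half of the insertion into the S-H bond, computed in the gas phase.

Between the two sides of each reaction, one atom has a new partner: H2, bonded to S2 on the left-hand side, is bonded to Si7 on the right-hand side. In both the 3,5-difluorophenyl member and the tert-butyl member, the new bond is Si7-H2 and the bond that is gone is S2-H2. The left-hand side of each member has a sulfur atom, S2, with a formal positive charge and three bonds: to H2, to Si7 and to a carbon of a three-membered ring. Si7 has a formal negative charge and two hydrogens. On the right-hand side, S2 has two bonds, Si7 has three hydrogens, the former H2 among them, and neither atom has a formal charge. The one group that differs is the second substituent on the ring carbon attached to S2: a 3,5-difluorophenyl ring in the 3,5-difluorophenyl member, a tert-butyl group in the tert-butyl member. On both sides of each reaction this group sits on that ring carbon, next to S2: two bonds from S2 and three bonds from Si7.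

Which member has the lower, that is the more negative, reaction energy is said only for differences above 1.0 kcal/mol; right-hand side less left-hand side, taken between the reactant and the product, each at its lowest located minimum: that is either member's reaction energy; at neither level is a structure relaxed again: reactants and products stand as optimised at B3LYP-D3(BJ)/def2-SVP; neither the kind of energy nor the medium changes: each number is an electronic reaction energy in the gas phase. Taken at B3LYP/def2-SVP, the reaction energy is -44.9 kcal/mol in the 3,5-difluorophenyl member's case and -42.4 kcal/mol in the tert-butyl member's; the two differ by 2.5 kcal/mol, with the 3,5-difluorophenyl member the lower. The 3,5-difluorophenyl member has a reaction energy of -44.5 kcal/mol at B3LYP-D3(BJ)/def2-SVP, the tert-butyl member one of -42.0 kcal/mol: a difference of 2.5 kcal/mol, and the 3,5-difluorophenyl member lies lower. Subtracting the 3,5-difluorophenyl member's reaction energy from the tert-butyl member's gives the energy of a formal exchange: the tert-butyl member's reaction forwards, the 3,5-difluorophenyl member's backwards. Between B3LYP/def2-SVP and B3LYP-D3(BJ)/def2-SVP the shifts in reaction energy are +0.4 kcal/mol for the 3,5-difluorophenyl member, +0.4 kcal/mol for the tert-butyl member: the difference stays at +2.5 kcal/mol, the same to the tenth. For this class the count runs over 123 pairs, which draw on 117 reactions: signs aside, the median is 0.8 kcal/mol for a reaction energy's shift and 1.1 kcal/mol for a difference's change, and 2.2 kcal/mol bounds the change in eight pairs out of ten; 53 pairs can be ranked at B3LYP/def2-SVP, and at B3LYP-D3(BJ)/def2-SVP the ranking is unchanged in 26, reversed in 5 and lost, as too close, in 22; this pair is one of the pairs counted for the class. If a pair is a new one of this class, take the difference as it stands at B3LYP/def2-SVP and use that value at B3LYP-D3(BJ)/def2-SVP: eight pairs out of ten stay within 2.2 kcal/mol; in 26 of the 53 ranked pairs the lower member stays the same; single reaction energies are shifted no more than differences in this class: 0.8 kcal/mol against 1.1 kcal/mol in the median; what is measured is the change of level, not the error of either level. In this pair the difference is the same to the tenth at both settings, within the rule's 2.2 kcal/mol; the 3,5-difluorophenyl member stays the lower member, at B3LYP/def2-SVP and at B3LYP-D3(BJ)/def2-SVP.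

How often such an estimate holds was counted on some computed cases of the class; for further cases it may hold less often.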